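I start with what is drawn. The diene partner is `CC[c:6]1[cH:3][cH:5][cH:2]o1`, a five-membered ring with one oxygen. C6 and C2 are the two ring carbons next to that oxygen. C6 carries an ethyl group, C2 only a hydrogen. The other partner is `[CH2:8]=[CH:1][N+](=O)[O-]`. Its nitro group sits on C1, and C8 is the bare methylene end.

Now the bonds. C6-C1 forms. C2-C8 forms. Inside the ring, C6-C3 drops to a single bond and C5-C2 drops to a single bond. C3-C5 rises to a double bond. C1-C8 drops to a single bond. The reacting atoms close a ring of six at the exo transition state. The ring oxygen ends up as a bridge in `CC[C@@]12C=C[C@@H](C[C@@H]1[N+](=O)[O-])O2`.

How high is the climb? The forecaster reasoned that the nitro group pulls electron density out of the alkene and makes it a better acceptor. It reasoned that the ethyl group pushes density into the ring and makes it a better donor. With that pairing it expected a barrier clearly below that of an unactivated alkene adding to the same kind of ring.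

How much is released? The forecaster argued that two new sigma bonds should outweigh the stabilisation that the ring gives up. It thought that this stabilisation is weak, so the step should run downhill. It also expected the bicyclic product to limit the gain.

I need a convention before any number: what follows is electronic energy at ωB97M-V/def2-TZVP on geometries from B3LYP-D3(BJ)/def2-SVP in the gas phase wherever nothing else is named, with each barrier counted from the separated molecules. For this saddle point the calculation finds a 14.6 kcal/mol barrier in electronic energy above the separated molecules at ωB97M-V/def2-TZVP//B3LYP-D3(BJ)/def2-SVP in the gas phase. On the height, the blind forecast of 17.0 kcal/mol for the barrier in electronic energy above the separated molecules at ωB97M-V/def2-TZVP//B3LYP-D3(BJ)/def2-SVP in the gas phase came out 2.4 kcal/mol too high. The product side comes out as a reaction energy in electronic energy between the separate, relaxed molecules of the two sides at ωB97M-V/def2-TZVP//B3LYP-D3(BJ)/def2-SVP in the gas phase that comes to -17.6 kcal/mol. The blind forecast of -14.0 kcal/mol for the reaction energy in electronic energy between the separate, relaxed molecules of the two sides at ωB97M-V/def2-TZVP//B3LYP-D3(BJ)/def2-SVP in the gas phase came out 3.6 kcal/mol too high.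

That was one way to quote the barrier. I go on through the kinds of energy. Zero-point energy comes next: going from electronic energy to electronic energy with zero-point energy at B3LYP-D3(BJ)/def2-SVP in the gas phase raises the barrier, counted from the separated molecules, by 1.7 kcal/mol. Then the enthalpy, where I get a 15.4 kcal/mol barrier in enthalpy above the separated molecules at ωB97M-V/def2-TZVP//B3LYP-D3(BJ)/def2-SVP in the gas phase.

One term needs a word before I go on. The free energy of activation is the difference in free energy between the transition state and the starting molecules, with thermal and entropy terms included at a chosen temperature and standard state. For the harmonic treatment, going from electronic energy to free energy (harmonic, 1 atm) at B3LYP-D3(BJ)/def2-SVP in the gas phase raises the barrier, counted from the separated molecules, by 15.5 kcal/mol. This leaves a 30.1 kcal/mol barrier in free energy (harmonic, 1 atm) above the separated molecules at ωB97M-V/def2-TZVP//B3LYP-D3(BJ)/def2-SVP in the gas phase. I change the handling of the low modes and obtain a 30.2 kcal/mol barrier in free energy (low modes after Grimme, 1 atm) above the separated molecules at ωB97M-V/def2-TZVP//B3LYP-D3(BJ)/def2-SVP in the gas phase. Last, I change the standard state and arrive at a 28.3 kcal/mol barrier in free energy (low modes after Grimme, 1 M) above the separated molecules at ωB97M-V/def2-TZVP//B3LYP-D3(BJ)/def2-SVP in the gas phase.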